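What does this step do at its atoms, and how high is its barrier?

Let us begin with the drawing, `[N-:2]=[N+:5]=[O:9].FC(F)(F)c1ccc([C:6]#[CH:4])cc1>>FC(F)(F)c1ccc(-[c:6]2[o:9][n:5][n:2][cH:4]2)cc1`. As drawn, from left to right, this step is a 1,3-dipolar cycloaddition of nitrous oxide to an alkyne. Take nitrous oxide: it is a chain of three atoms, N2, N5 and O9, joined by two double bonds. N2, at one end, carries a formal negative charge; N5, in the middle, carries a formal positive charge; O9, at the other end, carries no formal charge. Neither end bears a substituent. The alkyne partner is a benzene ring with two groups para to each other, a trifluoromethyl group and the triple bond C6-C4. C6 is the alkyne carbon bonded directly to the benzene ring, and C4 is the terminal alkyne carbon, which bears one hydrogen. Each end of the three-atom chain finds its own alkyne carbon. Two bonds form in this step: O9-C6, which joins the oxygen end to the carbon bearing the benzene ring, and N2-C4, which joins the nitrogen end to the carbon bearing the hydrogen. O9-N5 drops to a single bond, and C6-C4 drops to a double bond. What is new in the product is a five-membered ring of O9, N5, N2, C4 and C6, with the benzene ring on C6 and the hydrogen on C4, and the product as drawn carries no formal charges.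

Both barriers start from the separated molecules; B3LYP-D3(BJ)/def2-SVP is the level of geometries, harmonic frequencies and energies alike; the gases are ideal, 1 atm each, 298.15 K; in this class two molecules meet at the saddle point. A free energy of activation holds more than the electronic barrier: the changes in zero-point energy and thermal enthalpy, and the entropy change times minus the temperature. The correction of +10.3 kcal/mol carries this step's electronic barrier, 23.4 kcal/mol, to the barrier in free energy, 33.7 kcal/mol. Taken alone the entropy term amounts to +10.3 kcal/mol; joining two freely moving molecules into one unit at the saddle point trades translation and rotation for vibration. Four in five of 119 counted steps of the class show a correction from +10.5 kcal/mol to +12.3 kcal/mol, median +11.0 kcal/mol; this step's correction lies under that range. On a further step of the class add 11.0 kcal/mol to the electronic barrier and keep a margin of 1.3 kcal/mol: that held in at least four of five counted steps. 23.4 kcal/mol plus 11.0 kcal/mol makes 34.4 kcal/mol; computed: 33.7 kcal/mol; the gap, 0.7 kcal/mol, lies inside the margin; the margin is the longer of that range's two sides from the median, so a step beyond the end nearer the median can still lie inside it.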